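How do `C=C/C=C/Br` and `COc1ccccc1C=O` join up, and how high is the barrier on each way of joining?

Good question; let us take it slowly and begin with what is drawn. In the labelled diene, `Br/[CH:7]=[CH:1]/[CH:5]=[CH2:9]`, the bromine sits on the terminal carbon C7, which is joined to C1. The other terminus, C9, is a plain methylene end joined to C5. In the labelled aldehyde, `COc1ccccc1[CH:2]=[O:3]`, the carbonyl carbon C2 carries the aromatic ring, and that ring has a methoxy group on the carbon next to the point of attachment. O3 carries no group at all.

Two new bonds have to form and close a product ring of six atoms, and the two ends of the diene can pair with C2 and O3 in two ways. On the meta paths C9-C2 and C7-O3 form, as in `Br/[CH:7]=[CH:1]/[CH:5]=[CH2:9].COc1ccccc1[CH:2]=[O:3]>>COc1ccccc1[C@H:2]1[CH2:9][CH:5]=[CH:1][C@@H:7](Br)[O:3]1`. The bromine-bearing carbon then stands next to the ring oxygen. The ortho paths pair the ends the other way: C7-C2 and C9-O3 form, as in `Br/[CH:7]=[CH:1]/[CH:5]=[CH2:9].COc1ccccc1[CH:2]=[O:3]>>COc1ccccc1[C@@H:2]1[C@H:7](Br)[CH:1]=[CH:5][CH2:9][O:3]1`. The bromine-bearing carbon then stands next to the carbon with the aromatic ring. On every path C2-O3, C1-C7 and C5-C9 drop to single bonds, and C1-C5 rises to a double bond.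

Each pairing also comes in an endo and an exo version, and the products differ in their configuration: `COc1ccccc1[C@H]1CC=C[C@@H](Br)O1` for endo meta, `COc1ccccc1[C@H]1OCC=C[C@H]1Br` for endo ortho, `COc1ccccc1[C@@H]1CC=C[C@@H](Br)O1` for exo meta and `COc1ccccc1[C@H]1OCC=C[C@@H]1Br` for exo ortho. That gives four paths from one pair of molecules.

From the structures one would expect the bromine to decide which end bonds to which atom. The forecaster reasoned that the bromine would push the largest electron density toward C9. It reasoned that C2 would be the electron-poor end of the aldehyde, and that the meta pairing would join the biggest coefficients. The forecaster argued that the ortho pairing would join the substituted C7 to the substituted C2 with poorer electronic pairing. It expected that both ortho paths would have barriers above both meta paths. The forecaster thought that the aromatic ring would make an attractive contact with the diene in the endo meta approach. It judged that endo meta should have a barrier below exo meta. For the ortho pair the forecaster reasoned that the endo approach would bring the aromatic ring and the bromine onto the same side of the forming C7-C2 bond. It expected that exo ortho would have a barrier below endo ortho, and that endo ortho would have the highest barrier of the four.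

On the energies, the level is ωB97M-V/def2-TZVP//B3LYP-D3(BJ)/def2-SVP in the gas phase, the energies are given in electronic energy and a barrier is counted from the separated molecules, unless something else is named. The blind forecast that the barriers would rise in the order the endo meta path, the exo meta path, the exo ortho path and the endo ortho path does not hold: in rising order of the barrier in electronic energy above the separated molecules at ωB97M-V/def2-TZVP//B3LYP-D3(BJ)/def2-SVP in the gas phase: the endo meta path, 23.6 kcal/mol; the endo ortho path, 25.7 kcal/mol, and the exo meta path, 26.0 kcal/mol, about the same; the exo ortho path, 27.4 kcal/mol.

Now let us walk each path to its saddle point, where the reacting atoms form a ring of six atoms. Here by bond order is meant the Wiberg bond order in the IAO basis, at B3LYP-D3(BJ)/def2-SVP. The transition state is central in all four paths.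

The endo meta saddle point shows lengths of 2.02 Å for C9-C2 and 1.98 Å for C7-O3 at the transition state of the endo meta path and a synchronicity of 0.85 at the transition state of the endo meta path. For this structure, on average the two forming bonds stand at 43% of their change in bond order at the transition state of the endo meta path. The endo ortho saddle point has lengths of 2.18 Å for C7-C2 and 1.85 Å for C9-O3 at the transition state of the endo ortho path and a synchronicity of 0.89 at the transition state of the endo ortho path. Looking at its bond orders, on average the two forming bonds stand at 45% of their change in bond order at the transition state of the endo ortho path. Next, the exo meta saddle point comes with lengths of 2.09 Å for C9-C2 and 1.94 Å for C7-O3 at the transition state of the exo meta path and a synchronicity of 0.90 at the transition state of the exo meta path. In this geometry, on average the two forming bonds stand at 42% of their change in bond order at the transition state of the exo meta path. The exo ortho saddle point, finally, has lengths of 2.22 Å for C7-C2 and 1.84 Å for C9-O3 at the transition state of the exo ortho path and a synchronicity of 0.83 at the transition state of the exo ortho path. There, on average the two forming bonds stand at 43% of their change in bond order at the transition state of the exo ortho path.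

Back to your question about the heights. The endo meta path is favoured over the endo ortho path, of the paths computed, and the barrier in electronic energy above the separated molecules at ωB97M-V/def2-TZVP//B3LYP-D3(BJ)/def2-SVP in the gas phase of the endo ortho path lies 2.1 kcal/mol above that of the endo meta path. Turning to the exo versions, the barrier in electronic energy above the separated molecules at ωB97M-V/def2-TZVP//B3LYP-D3(BJ)/def2-SVP in the gas phase of the exo meta path lies 2.4 kcal/mol above that of the endo meta path. Likewise, the barrier in electronic energy above the separated molecules at ωB97M-V/def2-TZVP//B3LYP-D3(BJ)/def2-SVP in the gas phase of the exo ortho path lies 3.8 kcal/mol above that of the endo meta path. The four paths show a range of 3.8 kcal/mol between the lowest and the highest value of the barrier in electronic energy above the separated molecules at ωB97M-V/def2-TZVP//B3LYP-D3(BJ)/def2-SVP in the gas phase in the series.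

Now the reaction energies. The endo meta path has a reaction energy of -26.2 kcal/mol in electronic energy between the separate, relaxed molecules of the two sides at ωB97M-V/def2-TZVP//B3LYP-D3(BJ)/def2-SVP in the gas phase on the endo meta path. The endo ortho path comes to a reaction energy of -26.6 kcal/mol in electronic energy between the separate, relaxed molecules of the two sides at ωB97M-V/def2-TZVP//B3LYP-D3(BJ)/def2-SVP in the gas phase on the endo ortho path. For exo meta the calculation has a reaction energy of -30.9 kcal/mol in electronic energy between the separate, relaxed molecules of the two sides at ωB97M-V/def2-TZVP//B3LYP-D3(BJ)/def2-SVP in the gas phase on the exo meta path. Exo ortho shows a reaction energy of -25.4 kcal/mol in electronic energy between the separate, relaxed molecules of the two sides at ωB97M-V/def2-TZVP//B3LYP-D3(BJ)/def2-SVP in the gas phase on the exo ortho path.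

Does the reaction energy go along with the barrier here?

Among the four paths, in two of the three pairs that differ in both, the lower barrier in electronic energy above the separated molecules at ωB97M-V/def2-TZVP//B3LYP-D3(BJ)/def2-SVP in the gas phase goes with the lower reaction energy between the separate, relaxed molecules of the two sides, in the other one with the higher: the two do not go one way together; in two further pairs the barrier differs though the reaction energy does not.

One more look at the barriers remains, this time with the functional of the geometries. The endo meta path has a 19.5 kcal/mol barrier in electronic energy above the separated molecules at B3LYP-D3(BJ)/def2-SVP in the gas phase on the endo meta path. Beside it stands a 20.2 kcal/mol barrier in electronic energy above the separated molecules at B3LYP-D3(BJ)/def2-SVP in the gas phase on the endo ortho path.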